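`O=[N+]([O-])[c:6]1[c:12]([O:4][CH2:7][CH:2]=[CH2:11])[cH:5][cH:8][cH:10][cH:13]1`

When one group on the ring is exchanged, does the barrier of this rearrangement move along with the reaction energy or with the geometry of the transition state? All six members start from a benzene ring that carries an allyl group on oxygen and one further group on the neighbouring ring carbon. The reaction of the hydroxymethyl member, `OC[c:13]1c[cH:10][cH:8][cH:5][c:12]1[O:4][CH2:7][CH:2]=[CH2:11]>>OC[C:13]1=C[CH:10]=[CH:8][C@@H:5]([CH2:11][CH:2]=[CH2:7])[C:12]1=[O:4]`, serves as the example. In every member O4 is bonded to the ring carbon C12 and to the allyl carbon C7, and the allyl chain runs on through C2 to its terminal carbon C11. The new bond C5-C11 forms at the ring carbon C5, the neighbour of C12, and O4-C7 breaks in the same step. Six atoms, O4, C7, C2, C11, C5 and C12, form the ring at the transition state in each member. C12-O4 rises to a double bond, C7-C2 rises to a double bond and C2-C11 drops to a single bond. C5 keeps its hydrogen and ends with four single bonds, as the product `C=CC[C@@H]1C=CC=C(CO)C1=O` has it.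

What differs is the group on the ring carbon at the other side of C12, and that ring carbon lies outside the six-atom ring. It is C13 in the hydroxymethyl and difluoromethyl members and C6 in the nitro and methoxymethyl members, and it is left unlabelled in the cyclopropyl and trifluoromethoxy members. Four members join the group to the ring through carbon: hydroxymethyl, methoxymethyl, difluoromethyl and cyclopropyl. Of these, the hydroxymethyl and methoxymethyl groups carry an oxygen on a methylene carbon, the difluoromethyl group carries two fluorines, and the cyclopropyl group closes a three-membered ring. The nitro member, `C=CCOc1ccccc1[N+](=O)[O-]`, joins through nitrogen, and the trifluoromethoxy member, `C=CCOc1ccccc1OC(F)(F)F`, joins through oxygen.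

How high is the barrier, and how far does the group shift it? Barriers are counted from the reactant at its lowest located minimum; unless something else is named they are given in electronic energy, in the gas phase, at ωB97M-V/def2-TZVP//B3LYP-D3(BJ)/def2-SVP. Among the groups joined through carbon, the barrier in electronic energy above the reactant at its lowest located minimum at ωB97M-V/def2-TZVP//B3LYP-D3(BJ)/def2-SVP in the gas phase for the hydroxymethyl member, 38.2 kcal/mol, and that for the cyclopropyl member, 38.9 kcal/mol, are about the same. A carbon-joined group and the nitrogen-joined group stand side by side in the next comparison: the barrier in electronic energy above the reactant at its lowest located minimum at ωB97M-V/def2-TZVP//B3LYP-D3(BJ)/def2-SVP in the gas phase for the nitro member, 39.8 kcal/mol, is higher than that for the difluoromethyl member, 38.2 kcal/mol. For the remaining pair, the barrier in electronic energy above the reactant at its lowest located minimum at ωB97M-V/def2-TZVP//B3LYP-D3(BJ)/def2-SVP in the gas phase for the trifluoromethoxy member, 39.8 kcal/mol, and that for the methoxymethyl member, 39.8 kcal/mol, are about the same. The calculation gives a range of 1.6 kcal/mol between the lowest and the highest value of the barrier in electronic energy above the reactant at its lowest located minimum at ωB97M-V/def2-TZVP//B3LYP-D3(BJ)/def2-SVP in the gas phase in the series.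

Does the transition state itself change with the group? Charges are IAO charges and bond orders are Wiberg bond orders in the IAO basis, at B3LYP-D3(BJ)/def2-SVP. In the calculation, the transition state is central in all six members. How long is the forming bond there? In rising order of the length of C5-C11 at the transition state: the nitro member, 2.21 Å, and the cyclopropyl member, 2.22 Å, and the methoxymethyl member, 2.22 Å, and the trifluoromethoxy member, 2.22 Å, and the difluoromethyl member, 2.23 Å, about the same; the hydroxymethyl member, 2.28 Å. How far have the forming and the breaking bond come? C5-C11 has made 34% of its change in bond order at the transition state of the hydroxymethyl member, and O4-C7 has made 69% of its change in bond order. For comparison, C5-C11 has made 39% of its change in bond order at the transition state of the nitro member, and O4-C7 has made 72% of its change in bond order. At O4, the atom that parts from C7, the calculation finds a charge of -0.42 e on O4 at the transition state of the nitro member and a charge of -0.46 e on O4 at the transition state of the hydroxymethyl member.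

Now the reaction energies. In rising order of the reaction energy in electronic energy between the separate, relaxed molecules of the two sides at ωB97M-V/def2-TZVP//B3LYP-D3(BJ)/def2-SVP in the gas phase: the hydroxymethyl member, 7.5 kcal/mol, and the methoxymethyl member, 7.7 kcal/mol, and the cyclopropyl member, 8.2 kcal/mol, about the same; the difluoromethyl member, 9.3 kcal/mol; the nitro member, 11.0 kcal/mol, and the trifluoromethoxy member, 11.4 kcal/mol, about the same. Does the reaction energy go along with the barrier here? Among the six members, in four of the five pairs that differ in both, the lower barrier in electronic energy above the reactant at its lowest located minimum at ωB97M-V/def2-TZVP//B3LYP-D3(BJ)/def2-SVP in the gas phase goes with the lower reaction energy between the separate, relaxed molecules of the two sides, in the other one with the higher; in one further pair the barrier differs though the reaction energy does not.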